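In `O[c:5]1[nH][n:7][cH:9][cH:2]1>>O[C@:5]12N[N:7]1[CH:9]=[CH:2]2`, the bonds to be made and changed all lie among C5, N7, C9 and C2 of one ring. The steps classed with this one are steps that start from one molecule, taken from two public data sets and computed anew; they share one pattern of bonds with it: a carbon-nitrogen bond forms, an aromatic carbon-carbon bond becomes a double bond, an aromatic carbon-carbon bond becomes a single bond, two aromatic carbon-nitrogen bonds become single bonds and an aromatic nitrogen-nitrogen bond becomes a single bond. Of a structure only the changing bonds, and which of them have an atom in common, decide on membership; 10 non-hydrogen atoms is the largest member's size. The reactant is a hydroxypyrazole, a five-membered ring of three carbons and two adjacent nitrogens. C5 carries the hydroxyl group and is bonded to the unlabelled nitrogen, which carries a hydrogen; that nitrogen is bonded in turn to N7, which bears no hydrogen. C9 and C2 each carry one hydrogen and complete the ring, with C9 on N7 and C2 on C5. In a drawing with localised bonds, the ring has its double bonds at C5-C2 and C9-N7. C5-N7 forms across the ring, between two atoms already linked through the unlabelled nitrogen. C5-C2 drops to a single bond, C9-N7 drops to a single bond, and C2-C9 rises to a double bond. The product is an isomer of the reactant with two fused rings sharing the new bond: a three-membered ring of C5, N7 and the unlabelled nitrogen, and a four-membered ring of C5, C2, C9 and N7 that holds the new double bond. C5 now bears four single bonds and is a stereocentre, and N7 bears three single bonds. On geometries from B3LYP-D3(BJ)/def2-SVP throughout: electronic energies in the gas phase, with barriers from the minimum at the reactant end of the path. 93.4 kcal/mol at M06-2X/def2-TZVP, 91.6 kcal/mol at ωB97M-V/def2-TZVP: this step's barrier moves by -1.8 kcal/mol between the two. Eight of ten of the 55 steps of its class computed alike show a move between -2.4 kcal/mol and -1.7 kcal/mol, with a median of -2.1 kcal/mol: this step lies inside that span. For a next step computed alike expect the barrier at ωB97M-V/def2-TZVP within 0.4 kcal/mol of its barrier at M06-2X/def2-TZVP plus the class's median: it held in eight of ten or more of these steps. Left as it stands, this step's 93.4 kcal/mol at M06-2X/def2-TZVP lies 1.8 kcal/mol from its barrier at ωB97M-V/def2-TZVP; the class's median added gives a sum of 91.3 kcal/mol, 0.3 kcal/mol away: within the allowance. The 55 steps counted include this step.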